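Let us begin with what you can read off the drawing. The reactant `C[C@H]1C[O:3][C@@H:7]([CH3:4])[O:2]1` is a five-membered ring in which C7 sits between two oxygens, O3 and O2. C7 also carries the methyl carbon C4 and one hydrogen. O3 is joined on its other side to a ring methylene group, and O2 to a ring carbon that bears a second methyl group. The product `C[C@@H](C[O:3][CH3:4])[O+:2]=[CH-:7]` is an open chain. What has to happen? A new bond O3-C4 forms, the bond C7-C4 breaks, and the ring bond O3-C7 breaks. So the methyl group moves from C7 to the neighbouring O3, and C7 is left with its hydrogen and O2 only, drawn with a negative formal charge next to a positive one on O2. The three reacting atoms O3, C4 and C7 make up a ring of three atoms at the transition state.

What would you expect from the structures alone? A forecaster reasoned that a methyl group should migrate poorly from a saturated carbon to oxygen, since it would have no lone pair or pi system to bridge with. It reasoned that the divalent carbon of the product would be only partly stabilised by its oxygen neighbour, so the barrier should lie above an already costly reaction energy. The forecaster pictured the ring opening as a first stage and expected the methyl transfer as a second stage through the same single transition state. The forecaster thought that the methyl group would give up its bond to C7 before it could build bonding to O3. The forecaster inferred that the transition state should therefore look like the product.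

Now walk along the path with me. Two conventions are needed for that: unless something else is named, an energy here is an electronic energy at B3LYP-D3(BJ)/def2-SVP in the gas phase, and a barrier is counted from the minimum at the reactant end of the path, and bond orders are Wiberg bond orders in the IAO basis.

Where do the three atoms stand near the start of the stretch? Look at the methyl carbon between its two partners: at 3% of the stretch of the path in which the bonds change the electronic energy at B3LYP-D3(BJ)/def2-SVP in the gas phase is 92.2 kcal/mol above the minimum at the reactant end of the path, with O3-C4 at 1.99 Å (bond order 0.04), C7-C4 at 1.94 Å (0.90), O3-C7 at 1.50 Å (0.89).

How high is the top? The calculation gives a barrier of 124.2 kcal/mol in electronic energy above the minimum at the reactant end of the path at B3LYP-D3(BJ)/def2-SVP in the gas phase. Beside it stands a barrier of 125.3 kcal/mol in electronic energy above the minimum at the reactant end of the path at ωB97M-V/def2-TZVP//B3LYP-D3(BJ)/def2-SVP in the gas phase. On the height, the blind forecast of 75.0 kcal/mol for the barrier in electronic energy above the minimum at the reactant end of the path at B3LYP-D3(BJ)/def2-SVP in the gas phase came out 49.2 kcal/mol too low.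

Where on the path is that top? Here the transition state lies at 25% of the stretch of the path in which the bonds change. On its position, the blind forecast that the transition state would be late does not hold: judged by how far the bond changes have come, the transition state is early.

Next, ask in what sequence the bonds change. For the ring bond the calculation is clear: along the path O3-C7 lags behind O3-C4, and along the path O3-C7 lags behind C7-C4. For the two bonds of the methyl carbon, the blind forecast that C7-C4 would change before O3-C4 along the path stays open: the calculation does not settle it.

Past the top, keep your eye on the ring bond and on where the methyl carbon now belongs: at 73% of the stretch of the path in which the bonds change the electronic energy at B3LYP-D3(BJ)/def2-SVP in the gas phase is 89.5 kcal/mol above the minimum at the reactant end of the path, with O3-C4 at 1.43 Å (bond order 0.93), C7-C4 at 2.56 Å (0.01), O3-C7 at 1.94 Å (0.36). So the blind forecast that the ring would open before the methyl transfer does not hold.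

And how many stages does the path have? On that count, the blind forecast that the path would run in two stages does not hold: the path runs in one stage.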